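`CO[C:7](=[CH2:5])[O:2][CH2:8][C:9](C(C)C)=[CH2:1]`

The forecaster's first thought was that the six atoms C5, C7, O2, C8, C9 and C1 would pass their electrons round a ring in one go. That much I can check against the drawing myself. The reactant is `CO[C:7](=[CH2:5])[O:2][CH2:8][C:9](C(C)C)=[CH2:1]` and the product is `CO[C:7]([CH2:5][CH2:1][C:9](C(C)C)=[CH2:8])=[O:2]`. C5-C1 forms and O2-C8 breaks. C7 carries a methoxy group, and C9 carries the isopropyl group. The ring of reacting atoms at the saddle point has six members and takes the boat shape.

Now the reasoning toward the barrier. The forecaster reasoned that the methoxy group on C7 would feed electron density into the developing carbonyl group, and that this should bring the barrier below that of an unsubstituted parent. It expected the boat shape to cost extra energy compared with a chair. The isopropyl group on C9 was expected to do nothing strong either way, since the forecaster pictured it away from the terminus where the new bond is made. From these three considerations it guessed its barrier.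

For the geometry, the forecaster thought that a rearrangement with oxygen in the ring would have a somewhat dissociative saddle point. It expected the breaking carbon-oxygen bond to be clearly stretched, and it reasoned that the methoxy group would push the stretch on. The forming carbon-carbon bond was expected to be the longer of the two distances. For the place of the saddle point along the path, the forecaster judged that it should lie midway in terms of bond order.

On to the calculation, geometry to begin with. The optimised saddle point has a single imaginary frequency of 415i cm-1, and its forming bond comes out as C5-C1 measuring 2.56 Å at the transition state. The forecast of 2.25 Å for C5-C1 was 0.31 Å too short. For scale I note C5-C1 measuring 1.55 Å at the product end of the path.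

The bond that opens is next: the same structure has O2-C8 measuring 1.90 Å at the transition state, against O2-C8 measuring 1.42 Å at the reactant end of the path. On this distance, the blind forecast of 2.05 Å for O2-C8 at the transition state was 0.15 Å too long, which counts as a hit.

A look at the motion along the imaginary mode belongs here too: O2-C8 makes up 63% of the stretching of the two forming and breaking bonds in the imaginary mode.

For the energy I need a convention to keep in mind: energies are given in electronic energy at ωB97M-V/def2-TZVP//B3LYP-D3(BJ)/def2-SVP in the gas phase, unless something else is named, and a barrier is counted from the reactant at its lowest located minimum. Before the main number it is worth writing down the geometry level's own value, which is a 22.5 kcal/mol barrier in electronic energy above the reactant at its lowest located minimum at B3LYP-D3(BJ)/def2-SVP in the gas phase. A continuum of acetonitrile was also tried: going from the gas phase to the SMD (solvation model based on density) continuum model of acetonitrile at B3LYP-D3(BJ)/def2-SVP, in electronic energy, moves the barrier, counted from the reactant at its lowest located minimum, by 0.4 kcal/mol, which counts as about the same. The value to remember for this step is a 28.6 kcal/mol barrier in electronic energy above the reactant at its lowest located minimum at ωB97M-V/def2-TZVP//B3LYP-D3(BJ)/def2-SVP in the gas phase. The blind forecast of 28.0 kcal/mol for the barrier in electronic energy above the reactant at its lowest located minimum at ωB97M-V/def2-TZVP//B3LYP-D3(BJ)/def2-SVP in the gas phase was 0.6 kcal/mol too low, which counts as a hit. For the other side of the profile, the computed structures yield a reaction energy in electronic energy between the separate, relaxed molecules of the two sides at ωB97M-V/def2-TZVP//B3LYP-D3(BJ)/def2-SVP in the gas phase that comes to -35.9 kcal/mol.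

What remains is the question of how far the bonds have come at the saddle point. A note on definitions: charges are IAO charges and bond orders are Wiberg bond orders in the IAO basis, at B3LYP-D3(BJ)/def2-SVP. For the new bond, C5-C1 stands at 23% of its change in bond order at the transition state. For the opening bond, O2-C8 stands at 51% of its change in bond order. Averaged, the two forming and breaking bonds have made 37% of their change in bond order on average. The four bonds that only shift their order can be read the same way; two of them show a C7-O2 bond order of 1.33 and a C5-C7 bond order of 1.50. The other pair shows a C8-C9 bond order of 1.31 and a C9-C1 bond order of 1.59. As to where the saddle point sits, the blind forecast that the transition state would be central does not hold: this is an early transition state.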